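Let us put the step on the board and read it from left to right: `CC(C)[S@@:2](=[O:1])[S:9][CH:4]1CCCC1>>CC(C)[S:2][OH:1].C1CC[C:4](=[S:9])C1`.

One bond forms, H4-O1, and two bonds break, H4-C4 and S9-S2. Two further bonds change as the drawing shows: C4-S9 rises to a double bond and S2-O1 drops to a single bond. On the left, S2 carries an isopropyl group, O1 and S9, and S9 links S2 to C4 of a cyclopentane ring. H4 starts on C4 and ends on O1. One product keeps S2 and O1 and now holds H4; the other keeps the carbon ring, with C4 and S9 doubly bonded.

As drawn, from left to right, this step is a syn elimination of a thiosulfinate over five centres, giving a thiocarbonyl compound and a sulfenic acid.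

At the saddle point, the reacting atoms H4, O1, S2, S9 and C4 form a ring of five atoms. We take that saddle point and the minima on both sides as optimised at B3LYP-D3(BJ)/def2-SVP, and each other level here is a single point on those same structures. How high is the saddle point above the reactant? And how far does that number differ from level to level?

Let us fix the convention: unless something else is named, barriers are counted from the reactant at its lowest located minimum and given in electronic energy, in the gas phase, at B3LYP-D3(BJ)/def2-SVP.

We begin with the shifts. Our opening single point has a new functional and keeps the basis set of the geometry. From B3LYP-D3(BJ)/def2-SVP to ωB97X-D/def2-SVP//B3LYP-D3(BJ)/def2-SVP the barrier, counted from the reactant at its lowest located minimum, rises by 2.6 kcal/mol; both barriers are in electronic energy in the gas phase. Now we keep that functional and take a new basis set. From B3LYP-D3(BJ)/def2-SVP to ωB97X-D/6-311+G(d,p)//B3LYP-D3(BJ)/def2-SVP the barrier, counted from the reactant at its lowest located minimum, rises by 4.3 kcal/mol; both barriers are in electronic energy in the gas phase. Our last single point has a new functional and a new basis set. From B3LYP-D3(BJ)/def2-SVP to M06-2X/def2-TZVP//B3LYP-D3(BJ)/def2-SVP the barrier, counted from the reactant at its lowest located minimum, rises by 9.4 kcal/mol; both barriers are in electronic energy in the gas phase.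

Now for the barriers themselves, in the same order. The level of the geometry gives a barrier of 16.3 kcal/mol above the reactant at its lowest located minimum, in electronic energy at B3LYP-D3(BJ)/def2-SVP in the gas phase. Our opening single point comes to a barrier of 18.9 kcal/mol above the reactant at its lowest located minimum, in electronic energy at ωB97X-D/def2-SVP//B3LYP-D3(BJ)/def2-SVP in the gas phase. With the new basis set, the calculation has a barrier of 20.6 kcal/mol above the reactant at its lowest located minimum, in electronic energy at ωB97X-D/6-311+G(d,p)//B3LYP-D3(BJ)/def2-SVP in the gas phase. The last single point yields a barrier of 25.7 kcal/mol above the reactant at its lowest located minimum, in electronic energy at M06-2X/def2-TZVP//B3LYP-D3(BJ)/def2-SVP in the gas phase.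

What lies between the two sides of the equation, the thiosulfinate on the left and the two products on the right? We take the levels in the same order again. The level of the geometry gives an 11.5 kcal/mol reaction energy between the separate, relaxed molecules of the two sides, in electronic energy at B3LYP-D3(BJ)/def2-SVP in the gas phase. Our opening single point comes to a 7.4 kcal/mol reaction energy between the separate, relaxed molecules of the two sides, in electronic energy at ωB97X-D/def2-SVP//B3LYP-D3(BJ)/def2-SVP in the gas phase. With the new basis set, the computed value is a 4.5 kcal/mol reaction energy between the separate, relaxed molecules of the two sides, in electronic energy at ωB97X-D/6-311+G(d,p)//B3LYP-D3(BJ)/def2-SVP in the gas phase. The last single point yields a 14.0 kcal/mol reaction energy between the separate, relaxed molecules of the two sides, in electronic energy at M06-2X/def2-TZVP//B3LYP-D3(BJ)/def2-SVP in the gas phase.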